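`CC(C)C[N+:2](=[CH2:8])[CH-:7]/[CH:10]=[CH:4]\[CH3:6]`

The bonds to be made and broken are named by the labels in this reaction, H6-C8 and H6-C6: `CC(C)C[N+:2](=[CH2:8])[CH-:7]/[CH:10]=[CH:4]\[CH3:6]>>CC(C)C[N:2]([CH3:8])/[CH:7]=[CH:10]\[CH:4]=[CH2:6]`.

The step drawn here, read from left to right, is a [1,6] shift of hydrogen from a methyl group, cis to the dipole on the far carbon of the vinyl group, to the methylene end of a vinyl azomethine ylide, giving an N-methyl-1-aminodiene.

What stands on the left? An ylide with two formal charges: N2 bears the positive charge and C7 the negative one. N2 is double-bonded to C8, a methylene carbon with two hydrogens. C7 is singly bonded to C10, C10 is double-bonded to C4, and C4 is singly bonded to C6, a methyl carbon whose three hydrogens include H6. An isobutyl group stands on N2.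

What stands on the right? An aminodiene with no formal charges. N2 is an uncharged amine nitrogen. C8 has become a methyl carbon with three hydrogens, and C6 a methylene end with two.

What becomes of the hydrogen? H6-C6 breaks and H6-C8 forms, and H6 is the one hydrogen that changes its carbon.

What becomes of the bonds between the heavier atoms as drawn? N2-C8 drops to a single bond. C10-C7 rises to a double bond, and N2 and C4 stand cis on it. C4-C10 drops to a single bond. C6-C4 rises to a double bond, the end of the diene.

The class is one in which one molecule becomes another; for both reaction energies the reactant side's energy is taken off the product side's: a difference between the reactant and the product, each at its lowest located minimum; everything here is at B3LYP-D3(BJ)/def2-SVP in the gas phase, the geometries and harmonic frequencies too.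

A correction of +1.1 kcal/mol leads from this step's reaction energy of -22.0 kcal/mol in electronic energy to -20.9 kcal/mol with zero-point energy.

The correction is a change in zero-point energy, the energy that every vibration keeps even at absolute zero: no molecule is gained or lost here, so the correction reflects stiffer or softer vibrations, not more or fewer of them.

Over 17,607 computed steps of every class in which one molecule becomes another (up to 26 non-hydrogen atoms), 0.0 kcal/mol is the median correction, and from -0.9 kcal/mol to +1.9 kcal/mol lie four in five; for a step whose class is not counted, that gives the rule by the count of molecules: the electronic reaction energy as it stands, margin 1.9 kcal/mol.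

Among 127 counted steps of this class the median correction is +1.0 kcal/mol; +0.6 kcal/mol to +1.6 kcal/mol holds four in five; this step's own correction lies inside that range.

The reaction energy with zero-point energy of a further step of this class is estimated as its electronic reaction energy plus 1.0 kcal/mol, the margin being 0.6 kcal/mol, that range's farthest reach from its median, which covers at least four in five of the counted steps; both margins are on the correction between the two kinds of energy, neither on the level's own error; a class whose margin is over half of its median (0.6 kcal/mol on 1.0 kcal/mol) settles the correction's sign in four cases of five and leaves its size between +0.6 kcal/mol and +1.6 kcal/mol: the sign carries over, the amount does not.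

On this step the rule by the count of molecules adds nothing: -22.0 kcal/mol against -20.9 kcal/mol computed, 1.1 kcal/mol apart, inside the count's margin of 1.9 kcal/mol.

By the class's median, -22.0 kcal/mol plus 1.0 kcal/mol, the estimate for this step is -21.0 kcal/mol: a gap of 0.1 kcal/mol to the computed -20.9 kcal/mol, inside the class's margin of 0.6 kcal/mol; of the two the class's rule lands nearer.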